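`C=C[N:9]=[N+:8]=[N-:1].CC(=O)OCC[C:7]#[CH:2]>>C=C[n:9]1[n:8][n:1][c:7](CCOC(C)=O)[cH:2]1`

`C=C[N:9]=[N+:8]=[N-:1].COC(=O)OC[C:7]#[CH:2]>>C=C[n:9]1[n:8][n:1][c:7](COC(=O)OC)[cH:2]1`

The two reactions shown share their class: either one, taken from left to right as drawn, is a 1,3-dipolar cycloaddition of an azide to an alkyne.

The acetoxymethyl member and the methoxycarbonyloxy member share one left-hand molecule, vinyl azide, whose nitrogen chain runs from the vinyl-bearing N9 through N8 to the terminal N1. Each also has a terminal alkyne on the left, with hydrogen on C2 and a methylene carbon on C7. On the right-hand side of each stands a single molecule, a five-membered triazole ring with the vinyl group on nitrogen. It has two bonds that the left-hand side lacks, N9-C2 and N1-C7, the same in both members. As drawn, neither reaction separates any pair of bonded atoms: C2-C7, a triple bond on the left, is a ring bond on the right, and N8-N1 also remains as a ring bond. The one group changed is the one carried by the methylene carbon on C7: an acetoxymethyl group in the acetoxymethyl member, a methoxycarbonyloxy group in the methoxycarbonyloxy member. On both sides of each reaction that group sits further off from the atoms whose bonds change, with the methylene carbon standing between it and C7.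

Reaction energies are ranked with their signs, the more negative being the lower, and not ranked at 1.0 kcal/mol or less apart; a reaction energy is, for both members, the difference between the separate, relaxed molecules of the two sides, left-hand side subtracted from right-hand side; the four numbers rest on the structures optimised in the gas phase; only the medium changes; the reaction energies stay electronic and at B3LYP-D3(BJ)/def2-SVP.

In the gas phase, -73.3 kcal/mol is computed as the reaction energy of the acetoxymethyl member, -76.0 kcal/mol as that of the methoxycarbonyloxy member; the difference comes to 2.7 kcal/mol, and the lower value belongs to the methoxycarbonyloxy member.

For the reaction energy in a conductor-like polarizable continuum model of acetonitrile the calculation returns -75.0 kcal/mol for the acetoxymethyl member and -76.5 kcal/mol for the methoxycarbonyloxy member: a difference of 1.5 kcal/mol, and the methoxycarbonyloxy member lies lower.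

Run the methoxycarbonyloxy member's reaction forwards and the acetoxymethyl member's backwards, on paper: the energy of that exchange is the methoxycarbonyloxy member's reaction energy less the acetoxymethyl member's.

The shifts from the gas phase to the conductor-like model of acetonitrile are -1.7 kcal/mol (the acetoxymethyl member) and -0.5 kcal/mol (the methoxycarbonyloxy member): the difference goes from -2.7 kcal/mol to -1.5 kcal/mol, a change of 1.2 kcal/mol.

For this class the count runs over 420 pairs, which draw on 327 reactions: one reaction energy shifts by 1.2 kcal/mol and a pair's difference by 0.4 kcal/mol (median sizes); in eight pairs out of ten the difference changes by 1.0 kcal/mol at most; a lower member is named in the gas phase in 264 pairs; in the conductor-like model of acetonitrile that member stays lower in 215, gives way in 1, and the call is too close in 48; this pair was itself counted.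

Looking ahead to the next pair of this class, no correction is applied: the difference in the gas phase is taken over in the conductor-like model of acetonitrile, and eight times out of ten that misses by 1.0 kcal/mol or less; of the 264 ranked pairs the ranking survives in 215; one reaction energy alone shifts by 1.2 kcal/mol in the median, at least double the 0.4 kcal/mol of a difference; agreement between the two settings is counted; the accuracy of the continuum model is a separate matter.

Held against that rule, this pair's difference changes by 1.2 kcal/mol, outside the rule's 1.0 kcal/mol; and the methoxycarbonyloxy member keeps the lower reaction energy from the gas phase to the conductor-like model of acetonitrile.

How often such an estimate holds was counted on some computed cases of the class; for further cases it may hold less often.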